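Bonds to make in `O=[C:3]=[CH2:2].c1csc([C:4]#[CH:1])c1>>O=[C:3]1[CH2:2][CH:1]=[C:4]1c1cccs1`: C2-C1 and C3-C4 are the new ones. Nothing has to break outright: C2-C3 drops to a single bond, and C4-C1 is triple on the left and double on the right.

The step drawn here, read from left to right, is a [2+2] cycloaddition of a ketene with an alkyne to a cyclobutenone.

Now the molecules, left side to right side. The ketene `[CH2:2]=[C:3]=O` has its methylene carbon C2, with two hydrogens, joined by a double bond to C3, and C3 carries a double bond to oxygen as well. The alkyne `[CH:1]#[C:4]c1cccs1` is a terminal one: C1 carries one hydrogen, and C4 carries a thiophene ring, attached through the ring carbon next to sulfur. The product `O=C1CC=C1c1cccs1` is a single molecule, a four-membered carbon ring with a ketone group and one double bond, and with a thiophene ring as its substituent.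

Note which end meets which: the methylene carbon C2 pairs with the hydrogen-bearing alkyne carbon C1, and the oxygen-bearing ketene carbon C3 pairs with the thiophene-bearing carbon C4. In the product, then, the thiophene ring stands on C4, directly bonded to the carbonyl carbon C3, and the one hydrogen of C1 is on the other end of the ring double bond.

In this class two molecules become one; energies, geometries and harmonic frequencies alike come from B3LYP-D3(BJ)/def2-SVP, gas phase; both reaction energies are taken between the separate, relaxed molecules of the two sides, the reactant side's energy being taken off the product side's. The electronic reaction energy of this step, -43.5 kcal/mol, becomes -38.3 kcal/mol with zero-point energy: the correction amounts to +5.2 kcal/mol. Zero-point energy is what vibrations hold even at absolute zero; two molecules end as one, so free motion has turned into further vibrations, and the product side holds more zero-point energy. Leaving the class aside and counting all 22,029 computed steps in which two molecules become one, none larger than 28 non-hydrogen atoms, the corrections centre on a median of +4.5 kcal/mol, with four in five between +3.4 kcal/mol and +5.6 kcal/mol; where no class is known, add 4.5 kcal/mol to the electronic reaction energy and keep a margin of 1.1 kcal/mol. That count is mostly of cycloadditions, though, and a whole class of any kind can lie outside its margin. In this class by itself 76 steps are counted: a median correction of +4.0 kcal/mol, with four in five from +3.5 kcal/mol to +5.2 kcal/mol; the step told here stands at the upper end of that range. The reaction energy with zero-point energy of a further step of this class is estimated by its electronic reaction energy plus 4.0 kcal/mol, the margin being 1.2 kcal/mol, that range's farthest reach from its median; it is the correction's spread that the margin measures: how accurate the reaction energy is at this level is another matter. For this step the count of molecules alone leads to -39.0 kcal/mol, the calculation to -38.3 kcal/mol: a gap of 0.7 kcal/mol, inside the count's margin of 1.1 kcal/mol. With the class known, -43.5 kcal/mol plus 4.0 kcal/mol comes to -39.5 kcal/mol, which leaves 1.2 kcal/mol to the computed -38.3 kcal/mol, inside the class's margin of 1.2 kcal/mol; of the two the rule by the count of molecules lands nearer.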